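`C=C[N:6]=[N+:9]=[N-:4].FC(F)(F)OC[C:8]#[CH:5]>>C=C[n:6]1[n:9][n:4][c:8](COC(F)(F)F)[cH:5]1`

`C[N:6]=[N+:9]=[N-:4].FC(F)(F)OC[C:8]#[CH:5]>>C[n:6]1[n:9][n:4][c:8](COC(F)(F)F)[cH:5]1`

One class holds both reactions shown: taken from left to right as drawn, either one is a 1,3-dipolar cycloaddition of an azide to an alkyne.

In both the vinyl member and the methyl member, the left-hand side holds the same alkyne: C5 and C8 share the triple bond, C5 carries a hydrogen atom, and C8 carries a methylene group that bears a trifluoromethoxy group. Beside it stands an azide, a chain of three nitrogen atoms in the order N6, N9, N4, with the formal positive charge on N9 and the formal negative charge on N4. The right-hand side of each reaction is a single molecule, a triazole: a ring of five atoms running N6, N9, N4, C8, C5 and closing back to N6. Two bonds form, N6-C5 and N4-C8; the left-hand side has neither of them. No link between two atoms is gone as drawn. C5-C8, a triple bond on the left-hand side, is a ring bond on the right-hand side. The one changed group is the substituent on N6: a vinyl group in the vinyl member, a methyl group in the methyl member. On both sides it sits directly on N6, an atom whose bonds change, and on the right-hand side that atom is the ring nitrogen bonded to C5.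

A difference of 1.0 kcal/mol or less is too close to call; above that, the lower reaction energy is the more negative or less positive one; reactants and products keep the structures optimised at B3LYP-D3(BJ)/def2-SVP, at whichever level their energy is computed; both reaction energies are defined alike: the difference between the separate, relaxed molecules of the two sides, with the left-hand side subtracted; only the level changes; the reaction energies stay electronic and in the gas phase. At B3LYP-D3(BJ)/def2-SVP the vinyl member shows a reaction energy of -74.7 kcal/mol, the methyl member one of -78.1 kcal/mol: a difference of 3.4 kcal/mol, and the methyl member lies lower. The vinyl member's reaction energy at B3LYP-D3(BJ)/def2-TZVP amounts to -67.1 kcal/mol, the methyl member's to -70.0 kcal/mol: a difference of 2.9 kcal/mol, and the methyl member lies lower. The difference, the methyl member's reaction energy less the vinyl member's, is itself a reaction energy: that of a formal exchange, the methyl member's reaction run forwards and the vinyl member's run backwards. Between B3LYP-D3(BJ)/def2-SVP and B3LYP-D3(BJ)/def2-TZVP the shifts in reaction energy are +7.6 kcal/mol for the vinyl member, +8.1 kcal/mol for the methyl member; that takes the difference from -3.4 kcal/mol to -2.9 kcal/mol: a change of 0.5 kcal/mol. For 697 counted pairs from 504 reactions of the class, the median sizes are 8.3 kcal/mol for the shift of a reaction energy and 0.5 kcal/mol for the change of a difference; in eight pairs out of ten the change stays at 0.9 kcal/mol or less; of 438 pairs with a lower member at B3LYP-D3(BJ)/def2-SVP, that member is still the lower at B3LYP-D3(BJ)/def2-TZVP in 390, the other one in none, and the call is too close in 48; the pairs counted for the class include this pair. Given a further pair from this class, the difference at B3LYP-D3(BJ)/def2-TZVP can be put equal to the one at B3LYP-D3(BJ)/def2-SVP, a rule that is off by 0.9 kcal/mol or less eight times out of ten; in 390 of the 438 ranked pairs the lower member stays the same; for a single reaction energy the median shift is 8.3 kcal/mol: at least twice a difference's 0.5 kcal/mol; agreement between the two settings is counted; the accuracy of either level is a separate matter. Carried over unchanged, this pair's difference would be off by 0.5 kcal/mol, within the 0.9 kcal/mol allowed; at B3LYP-D3(BJ)/def2-SVP as at B3LYP-D3(BJ)/def2-TZVP, the lower reaction energy belongs to the methyl member.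

How often such an estimate holds was counted on some computed cases of the class; for further cases it may hold less often.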